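The ring of atoms in which the bonds change has five members at the saddle point, and it belongs to this reaction: `[CH2:9]=[N+:2]=[N-:7].CC(=O)N[C:1](C)=[CH2:8]>>CC(=O)N[C@:1]1(C)[N:7]=[N:2][CH2:9][CH2:8]1`.

As drawn, from left to right, this step is a 1,3-dipolar cycloaddition of a diazo compound to an alkene.

Which molecule brings which atoms to that ring? The diazo compound, `[CH2:9]=[N+:2]=[N-:7]`, is diazomethane, and it brings three of them: C9, N2 and N7. C9 is a methylene end, doubly bonded to N2. N2 bears a formal positive charge and is doubly bonded to N7, the terminal nitrogen, which bears a formal negative charge. The alkene, `CC(=O)N[C:1](C)=[CH2:8]`, brings the other two atoms, C1 and C8, joined by a double bond.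

What sits at those two alkene carbons? C8 is a methylene end with two hydrogens. C1 bears a methyl group and the nitrogen of an acetamide group. That nitrogen carries one hydrogen and is bonded to a carbonyl carbon with a methyl group of its own. None of the atoms of the acetamide group carries a label.

Which bonds form? Two bonds form between the ends of the two molecules. C9-C8 forms, a new bond joining the two methylene ends. N7-C1 forms, a new bond joining the terminal nitrogen to the substituted alkene carbon.

What becomes of the double bonds? C9-N2 drops to a single bond, and C8-C1 drops to a single bond. N2 and N7 are drawn with a double bond on both sides of the arrow, and the formal charges drawn on them are absent from the product.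

What is new in the product? In `CC(=O)N[C@:1]1(C)[N:7]=[N:2][CH2:9][CH2:8]1`, the two new bonds close a neutral five-membered ring of C1, N7, N2, C9 and C8. C1 is now a stereocentre as drawn, bearing the methyl group, the acetamide nitrogen, N7 and C8.

In this class two molecules meet at the saddle point; level, geometries and harmonic frequencies: B3LYP-D3(BJ)/def2-SVP, gas phase; both barriers count from the separated molecules.

Added here is the change in zero-point energy, the energy that a molecule's vibrations keep even at absolute zero.

The barrier goes from 12.4 kcal/mol in electronic energy to 14.2 kcal/mol with zero-point energy: by +1.8 kcal/mol.

Four in five of 641 counted reactions of the class show a correction from +1.2 kcal/mol to +2.0 kcal/mol, median +1.6 kcal/mol.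

Among these reactions a correction of +1.6 kcal/mol brought the electronic barrier to the one with zero-point energy, within a margin of 0.4 kcal/mol, in at least four cases in five.

12.4 kcal/mol plus 1.6 kcal/mol makes 14.0 kcal/mol; computed: 14.2 kcal/mol; the gap, 0.2 kcal/mol, lies inside the margin.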